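`c1ccc([N-:2][N+:6]#[CH:9])cc1.C1C[C:5](=[O:7])C1`

The ring of atoms in which the bonds change has five members at the saddle point: N2, N6 and C9 from one molecule, C5 and O7 from the other. The reaction as drawn carries those labels: `c1ccc([N-:2][N+:6]#[CH:9])cc1.C1C[C:5](=[O:7])C1>>c1ccc([N:2]2[N:6]=[CH:9][O:7][C:5]23CCC3)cc1`. As drawn, from left to right, this step is a 1,3-dipolar cycloaddition of a nitrile imine to a carbonyl group.

The left-hand partner, `c1ccc([N-:2][N+:6]#[CH:9])cc1`, is a chain of three atoms with a phenyl group at one end. C9 bears one hydrogen and is triply bonded to N6. N6 carries the formal positive charge. N2 carries the formal negative charge and is bonded to the phenyl ring, which is the one substituent on the chain.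

The other partner, `C1C[C:5](=[O:7])C1`, is cyclobutanone, a four-membered ring of carbon atoms. C5 is the carbonyl carbon, and O7 is doubly bonded to it. The remaining three ring atoms are methylene groups, and two of them are bonded directly to C5. The ketone has no substituent on its ring.

The two ends of the chain each meet one end of the carbonyl group, with the hydrogen-bearing carbon going to oxygen and the phenyl-bearing nitrogen going to carbon. Two bonds form: C9-O7 and N2-C5. C9-N6 drops to a double bond, and O7-C5 drops to a single bond.

The product, `[CH:9]1=[N:6][N:2](c2ccccc2)[C:5]2(CCC2)[O:7]1`, has a new five-membered ring that shares C5 with the four-membered ring, which makes C5 a spiro centre bearing both O7 and N2. C9 keeps its hydrogen and now bears O7, N2 keeps its phenyl group, and the two formal charges are gone.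

Counted from the separated molecules; in this class two molecules meet at the saddle point; all at B3LYP-D3(BJ)/def2-SVP in the gas phase, the geometries and harmonic frequencies too. Zero-point energy is what a molecule's vibrations keep at absolute zero; a barrier takes in its change from starting point to saddle point. The barrier goes from 5.8 kcal/mol in electronic energy to 7.2 kcal/mol with zero-point energy: by +1.4 kcal/mol. 39 reactions counted for the class: a median correction of +1.4 kcal/mol, four in five between +0.8 kcal/mol and +1.9 kcal/mol. What to try on a further reaction of the class: add 1.4 kcal/mol, allow a margin of 0.6 kcal/mol; at least four cases in five stayed inside that. 5.8 kcal/mol plus 1.4 kcal/mol makes 7.2 kcal/mol; computed: 7.2 kcal/mol; the gap, 0.0 kcal/mol, lies inside the margin.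

How often such an estimate holds was counted on some computed cases of the class; for further cases it may hold less often.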